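Notes to self: one saddle point, several numbers. Structures first: `c1cc2c([n:9]c1)n(-c1ccccc1)c(=O)[nH]2.C([CH2:8][Br:6])=C>>c1cc(-n2c(=O)[nH]c3ccc[n+:9]([CH2:8]C=C)c32)ccc1.[Br-:6]`. C8 is a methylene carbon, and besides its hydrogens it carries Br6 and the vinyl group. N9 is a ring nitrogen with no hydrogen on it. One of its ring neighbours is an unsubstituted ring carbon; the other is the fusion carbon that carries the nitrogen bearing the phenyl group. The carbonyl group of the substrate stands unchanged in the product. Between the two sides, N9-C8 forms and C8-Br6 breaks. In the product N9 carries the allyl group and a formal positive charge, and Br6 is a bromide anion. What happens here is an SN2 attack on an alkyl halide by the ring nitrogen of a pyridine-type heteroarene.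

What do I actually mean when I write "the barrier" for this step? How high does the saddle point stand, how does that figure move when another kind of energy is used, and what happens to it when the count begins somewhere else?

Convention first: gas-phase electronic energy is meant, measured from the separate molecules, unless noted. The energies and structures were computed with OrbMol v2, which is a neural network potential. For this step the calculation places the saddle point at a barrier of 29.5 kcal/mol in electronic energy above the isolated molecules. The path began from one starting conformer.

Next kind of energy: free energy, with special care for the soft vibrations. Low modes after Grimme means that each vibration's entropy lies between that of a harmonic oscillator and that of a free rotor, closer to the rotor the softer the vibration, while zero-point energy and enthalpy stay harmonic. The barrier from the separate molecules rises by 13.5 kcal/mol as free energy (Grimme's treatment of low modes, 1 atm and 298 K) replaces electronic energy. The saddle point then stands at a barrier of 43.0 kcal/mol in free energy above the isolated molecules.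

Which zero goes under the barrier, the separate molecules or the pair that the two partners form? Counting from the two partners' complex instead of the separate molecules puts 5.6 kcal/mol on the electronic barrier. The calculation gives a barrier of 35.1 kcal/mol in electronic energy above the complex of both partners. Beside it stands a barrier of 36.4 kcal/mol in free energy above the complex of both partners. The potential was fitted to ωB97M-V/def2-TZVPD.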